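`CO[C:5]1=[N:6][C@H:8](c2ccc(F)cc2)[CH2:4]1`

C4-C8 is the one bond that has to break, and no new connection between atoms has to be made. The other changes are changes of bond order along the atoms that stay joined: C4-C5 rises to a double bond, N6-C8 rises to a double bond, and C5-N6 drops to a single bond. The whole reaction, with the reacting atoms labelled, is `CO[C:5]1=[N:6][C@H:8](c2ccc(F)cc2)[CH2:4]1>>CO[C:5](/[N:6]=[CH:8]\c1ccc(F)cc1)=[CH2:4]`.

The starting material, `COC1=N[C@H](c2ccc(F)cc2)C1`, is a four-membered ring of three carbons and one nitrogen, with one double bond in the ring. With labels it reads `CO[C:5]1=[N:6][C@H:8](c2ccc(F)cc2)[CH2:4]1`. Going round the ring, C5 is double-bonded to N6, N6 is single-bonded to C8, C8 is single-bonded to C4, and C4 is single-bonded back to C5. C4-C8 lies across the ring from C5-N6. C5 carries a methoxy group through its oxygen. C8 carries one hydrogen and a para-fluorophenyl group, and it is the one stereocentre of the molecule. C4 is a plain methylene, with two hydrogens and no other group.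

The product, `C=C(/N=C\c1ccc(F)cc1)OC`, is an open chain, with labels `CO[C:5](/[N:6]=[CH:8]\c1ccc(F)cc1)=[CH2:4]`. Its backbone runs from C4 through C5 and N6 to C8. C4 is now a terminal methylene, double-bonded to C5. C5 keeps the methoxy group, and so this carbon carries oxygen, nitrogen and the methylene. N6 carries the two chain carbons and nothing else. C8 keeps its hydrogen and its para-fluorophenyl group and is double-bonded to N6, and the stereocentre is gone. The N6-C8 double bond is drawn in the (Z) form, with C5 and the para-fluorophenyl group on the same side. The aryl group ends up at one end of the chain, and the methoxy group on an inner carbon. Reactant and product are isomers.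

As drawn, this reaction is a four-electron ring opening of a 1-azetine; a card of that class is counted over 35 such reactions that we have computed ourselves, each with a path that joins its two ends; all of them are computed here along the path that forms the new stereogenic double bond in the (Z) form, start from a 2-methoxy-1-azetine with a group at position 4, a 2-phenyl-1-azetine with a group at position 4, a 4-methyl-1-azetine with a group at position 2 or a 1-azetine with a group at position 3, and have 11 to 15 non-hydrogen atoms in all. A barrier counts from the minimum at the reactant end of the path; all energies are electronic, at ωB97M-V/def2-TZVP//B3LYP-D3(BJ)/def2-SVP in the gas phase. The card's barriers have a median of 41.9 kcal/mol; eight of ten lie between 37.4 kcal/mol and 43.8 kcal/mol. As an estimate for a member left out, the median of the others has a mean absolute error of 1.8 kcal/mol; for 69% of the members it lies within two kcal/mol. The card's estimate for this reaction, made without it, comes to 41.8 kcal/mol. The barrier from the calculation itself is 42.6 kcal/mol. This barrier lies inside the span in which eight of ten of the card's barriers lie. The estimate is 0.8 kcal/mol too low; this miss is smaller than the card's mean error, 1.8 kcal/mol. At the saddle point, C4-C8 measures 2.15 Å to 2.23 Å in eight of ten of the card's reactions, 2.16 Å by the card's estimate and 2.23 Å in the calculation. Judged by how far the bond changes have come, the transition state is central.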